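Start with the groups on the reacting atoms in `C[N-:8][N+:4]#[C:1]c1ccc(F)cc1.CO[C:6]#[CH:2]>>CO[c:6]1[c:1](-c2ccc(F)cc2)[n:4][n:8](C)[cH:2]1`. As drawn, from left to right, this step is a 1,3-dipolar cycloaddition of a nitrile imine to an alkyne.

One molecule holds a chain of three reacting atoms: C1, N4 and N8. C1 carries a phenyl ring with a fluorine para to the point of attachment. N4, in the middle, has a triple bond to C1, a single bond to N8 and a formal positive charge. N8 carries a methyl group and a formal negative charge. The other molecule is an alkyne with two different ends. C6 carries a methoxy group, bound through its oxygen, and C2 carries a hydrogen. C6 and C2 are held by a triple bond.

Each end of the chain meets one end of the alkyne. Two bonds form, both between the two molecules: C1-C6 joins the aryl-bearing carbon to the methoxy-bearing carbon, and N8-C2 joins the methylated nitrogen to the carbon with the hydrogen. C1-N4 drops from a triple bond to a double bond, and C6-C2 drops from a triple bond to a double bond, in a drawing of the product with localised bonds. The formal charges on N4 and N8 are gone, and the product is neutral.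

What is new is a pyrazole: a five-membered ring of three carbons and two adjacent nitrogens. Around it, the fluorophenyl ring, the methoxy group and the hydrogen stand on three neighbouring carbons in the order C1, C6, C2, the methyl group stands on N8 beside C2, and N4 carries no substituent.

Both barriers count from the separated molecules, at B3LYP-D3(BJ)/def2-SVP, with geometries and harmonic frequencies of that level, as ideal gases at 298.15 K and 1 atm each; in this class two molecules meet at the saddle point. The Gibbs free energy of activation is the electronic barrier plus the changes in zero-point energy and thermal enthalpy, plus the entropy term, which is minus the temperature times the change in entropy. In free energy the barrier of this step reads 16.1 kcal/mol, in electronic energy 3.1 kcal/mol: they differ by the correction, +13.0 kcal/mol. +12.7 kcal/mol is the entropy term by itself: where two molecules moved and turned freely, one unit does so at the saddle point, and the rest has become vibration. 155 steps of the class are counted: their median correction is +12.6 kcal/mol, and four of five run from +11.4 kcal/mol to +14.5 kcal/mol; this step's correction lies inside that range. The rule to carry over: electronic barrier plus 12.6 kcal/mol gives the barrier in free energy, within 1.9 kcal/mol for at least four in five counted steps. The rule's answer for this step is 15.7 kcal/mol, the calculated barrier 16.1 kcal/mol; they part by 0.4 kcal/mol: inside the margin.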